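`CC(=O)Oc1cccc([C:3]#[N+:4][S-:5])c1.C[CH:8]=[CH2:6]`

Two new bonds have to be made in this step, C3-C8 and S5-C6. C8-C6 drops to a single bond as drawn, and C3-N4 is drawn triple on the left and double on the right. The whole step as drawn is `CC(=O)Oc1cccc([C:3]#[N+:4][S-:5])c1.C[CH:8]=[CH2:6]>>CC(=O)Oc1cccc([C:3]2=[N:4][S:5][CH2:6][C@@H:8]2C)c1`.

Take the left side atom by atom. In `CC(=O)Oc1cccc([C:3]#[N+:4][S-:5])c1`, C3 is bonded to a benzene ring and, through the triple bond, to N4, which carries a formal positive charge. S5 is the terminal atom and carries a formal negative charge. The benzene ring also holds an acetate ester group, meta to C3, and this group is drawn unchanged on both sides. The other partner, `C[CH:8]=[CH2:6]`, is a three-carbon alkene: C6 is its methylene end, and C8 is the carbon that bears the methyl group.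

On the right, C3 stays bonded to the benzene ring and to N4, and it is now joined to C8 as well. S5 is joined to N4 and to C6, and C8 is joined to C6 and still bears the methyl group. Neither N4 nor S5 carries a formal charge there. The product `CC(=O)Oc1cccc(C2=NSC[C@@H]2C)c1` holds a five-membered ring with one stereocentre, at the ring carbon that bears the methyl group.

The step drawn here, read from left to right, is a 1,3-dipolar cycloaddition of a nitrile sulfide to an alkene.

Throughout this discussion, barriers are counted from the complex of the two partners; unless something else is named they are given in electronic energy, in the gas phase, at B3LYP-D3(BJ)/def2-SVP. By bond order is meant the Wiberg bond order in the IAO basis.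

How far apart do C3 and C8, and S5 and C6, stand on the way up to the transition state? In the calculation, 23% into the stretch of the path in which the bonds change, the electronic energy at B3LYP-D3(BJ)/def2-SVP in the gas phase stands at 12.7 kcal/mol above the complex of the two partners; C3-C8 is 2.46 Å long (bond order 0.14), S5-C6 is 2.83 Å long (0.14).

Where does the transition state lie along this stretch? The transition state lies at 37% of the stretch of the path in which the bonds change, and judged by how far the bond changes have come, the transition state is early.

How high is it? The climb comes out as a 14.1 kcal/mol barrier in electronic energy above the complex of the two partners at B3LYP-D3(BJ)/def2-SVP in the gas phase, and as a 16.5 kcal/mol barrier in electronic energy above the complex of the two partners at ωB97M-V/def2-TZVP//B3LYP-D3(BJ)/def2-SVP in the gas phase.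

The path runs in one stage.

Where do C3-C8 and S5-C6 stand on the product side of the transition state? 50% into the stretch of the path in which the bonds change, the electronic energy at B3LYP-D3(BJ)/def2-SVP in the gas phase stands at 12.1 kcal/mol above the complex of the two partners; C3-C8 is 2.11 Å long (bond order 0.47), S5-C6 is 2.61 Å long (0.43). The point at 50% of that stretch is not the path's end: its energy stands 48.4 kcal/mol above the minimum at the product end of the path. The calculation gives a -36.3 kcal/mol reaction energy in electronic energy between the minima at the two ends of the path at B3LYP-D3(BJ)/def2-SVP in the gas phase. This step's reaction energy is better taken from ωB97M-V/def2-TZVP, which on the same geometries gives -46.3 kcal/mol.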